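What could the forecaster see, and what not? It could see the structures and the bonds that change, and it could see no number of the calculation. The step is drawn as `C[NH:3][C@H:7](N)[CH:8](C)C>>C/[N:3]=[CH:7]/N.C[CH2:8]C`. On the left, C7 carries an amino group, the nitrogen N3 with its methyl group and H3, and the isopropyl carbon C8. On the right, the former H3 sits on C8 in propane, and the other product has N3 doubly bonded to C7. Read that way, C7-C8 breaks, N3-H3 breaks, C8-H3 forms and C7-N3 rises to a double bond. The reacting atoms form a ring of four atoms at the transition state.

What could be reasoned from that alone? The forecaster reasoned that H3 would have to cross the very bond being cleaved, in a four-electron process. It thought such a four-centre elimination intrinsically unfavourable. It reasoned that the developing bond between N3 and C7 could not overlap well with the breaking C7-C8 bond at that same moment. The forecaster expected the amino group on C7 to donate into that carbon, and it expected the conjugated product to lower the cost. It judged that the secondary carbon C8 would accept the hydrogen somewhat better than a primary carbon. Even so, the forecaster expected a barrier in the range of concerted four-centre fragmentations.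

The forecaster pictured H3 roughly midway between N3 and C8, with C7-C8 stretched. It reasoned that a shorter nitrogen-hydrogen bond would stretch less in absolute terms than the forming bond would be compressed. It concluded that the transition state would be central overall, and it guessed a definite length for each of the two bonds to H3.

A sceptic asks something plainer to begin with: is there one saddle point between the two ends at all? The path has a single stage, and its saddle point has a single imaginary frequency of 2342i cm-1.

How high does that saddle point stand? Before any height can mean something, the terms of the count must be clear: what follows is electronic energy at ωB97M-V/def2-TZVP on geometries from B3LYP-D3(BJ)/def2-SVP in the gas phase wherever nothing else is named, with each barrier counted from the minimum at the reactant end of the path. And how much does the answer depend on the method? The barrier in electronic energy above the minimum at the reactant end of the path in the gas phase, always with the saddle point and the minima on both sides as optimised at B3LYP-D3(BJ)/def2-SVP, comes to 89.9 kcal/mol at B3LYP-D3(BJ)/def2-SVP, 95.2 kcal/mol at M06-2X/def2-TZVP and 95.3 kcal/mol at ωB97M-V/def2-TZVP. The blind forecast of 62.0 kcal/mol for the barrier in electronic energy above the minimum at the reactant end of the path at ωB97M-V/def2-TZVP//B3LYP-D3(BJ)/def2-SVP in the gas phase was 33.3 kcal/mol too low.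

How do the two ends of the path compare with each other? The calculation arrives at a 5.4 kcal/mol reaction energy in electronic energy between the minima at the two ends of the path at ωB97M-V/def2-TZVP//B3LYP-D3(BJ)/def2-SVP in the gas phase.

Next comes the geometry, and the bond that H3 must leave is the place to start. The computed structures have N3-H3 at 1.02 Å at the reactant end of the path and N3-H3 at 1.25 Å at the transition state. The forecast of 1.30 Å for N3-H3 was 0.05 Å too long, which counts as a hit.

And where does H3 arrive? The optimised structures have C8-H3 at 1.10 Å at the product end of the path and C8-H3 at 1.58 Å at the transition state. The forecast of 1.45 Å for C8-H3 was 0.13 Å too short.

What of the bond between the two carbons, the heavy-atom part of the event? Its two distances are C7-C8 at 1.55 Å at the reactant end of the path and C7-C8 at 2.37 Å at the transition state. Which of these motions belong to the imaginary mode? C8-H3 makes up 57% of the stretching of the three forming and breaking bonds in the imaginary mode, and N3-H3 makes up 43% of the stretching of the three forming and breaking bonds in the imaginary mode. C7-C8 makes up 0% of the stretching of the three forming and breaking bonds in the imaginary mode.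

How far has each bond come, measured by something other than distance? That question needs a second measure: the bond orders are of Wiberg's kind, in the IAO basis and the charges are IAO charges, at B3LYP-D3(BJ)/def2-SVP. The saddle point has C8-H3 with a bond order of 0.24 at the transition state, N3-H3 with a bond order of 0.43 and C7-C8 with a bond order of 0.23. The link between the nitrogen and the central carbon appears as C7-N3 with a bond order of 1.15.

What happens to the charges on the four atoms of the ring? C8 has -0.10 e on C8 at the reactant end of the path and -0.38 e on C8 at the transition state. C7 has 0.12 e on C7 at the reactant end of the path and 0.24 e on C7 at the transition state. N3 has -0.40 e on N3 at the reactant end of the path and -0.48 e on N3 at the transition state. H3 has 0.22 e on H3 at the reactant end of the path and 0.29 e on H3 at the transition state.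

One last thing has to be known: the progress of each bond on its own scale. C8-H3 stands at 26% of its change in bond order, and N3-H3 stands at 54% of its change in bond order. C7-C8 stands at 76% of its change in bond order. On average the three forming and breaking bonds stand at 52% of their change in bond order, and the calculation assigns a synchronicity of 0.75 at the transition state. As to the overall look of the saddle point, the blind forecast that the transition state would be central holds: this is a central transition state.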